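`Fc1ccc([N:2]=[N+:4]=[N-:5])cc1.CCOC[C:7]#[CH:6]`

One of the two molecules is a benzene ring with a fluorine atom on one carbon and, on the ring carbon opposite, a chain of three nitrogen atoms. N2 is the nitrogen bonded to the ring. N4 is the central atom of the chain, bonded to N2 and N5, and carries the formal positive charge. N5 is the terminal atom and carries the formal negative charge. So one reacting nitrogen bears the aryl group and the other bears nothing beyond its bond to N4.

In the other molecule, C6 and C7 are joined by a triple bond. C6 is the terminal carbon and carries one hydrogen. C7 carries a methylene group, and that methylene group is bonded to the oxygen of an ethoxy group.

The reaction as drawn is `Fc1ccc([N:2]=[N+:4]=[N-:5])cc1.CCOC[C:7]#[CH:6]>>CCOC[c:7]1[n:5][n:4][n:2](-c2ccc(F)cc2)[cH:6]1`. The step drawn here, read from left to right, is a 1,3-dipolar cycloaddition of an azide to an alkyne.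

Two bonds form, N2-C6 and N5-C7. The product holds a five-membered ring of three nitrogen atoms and two carbon atoms. In that ring the aryl group stays on N2, the hydrogen stays on C6 and the side chain stays on C7, while N4 remains bonded to N5 and C6 to C7. In the drawing, nothing forms or breaks at the fluorine, the benzene ring or the ether oxygen.

Now to the path itself. For the numbers that come next, the level is B3LYP-D3(BJ)/def2-SVP in the gas phase, the energies are given in electronic energy and a barrier is counted from the complex of the two partners, unless something else is named. Also, by bond order is meant the Wiberg bond order in the IAO basis. The path has a single stage. The atoms to watch are N2 and C6 on one side and N5 and C7 on the other. In the calculation, at 1% of the stretch of the path in which the bonds change, the electronic energy at B3LYP-D3(BJ)/def2-SVP in the gas phase is 12.9 kcal/mol above the complex of the two partners, with N2-C6 at 2.47 Å (bond order 0.07), N5-C7 at 2.54 Å (0.06).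

How high is the barrier on this path? The calculation finds a barrier that comes to 18.9 kcal/mol in electronic energy above the complex of the two partners at B3LYP-D3(BJ)/def2-SVP in the gas phase. Beside it stands a barrier that comes to 23.1 kcal/mol in electronic energy above the complex of the two partners at ωB97M-V/def2-TZVP//B3LYP-D3(BJ)/def2-SVP in the gas phase.

Where on the path does the transition state lie? The transition state is reached at 31% of the stretch of the path in which the bonds change.

How far have the two new bonds come at that point, by bond order? The two forming bonds have made 22% of their change in bond order at the transition state, on average: by that measure (under 40% early, over 60% late) it is early; where it lies on the way, in per cent of the stretch, is another measure.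

The pairs to read next are again N2 with C6 and N5 with C7. On the computed path, at 96% of the stretch of the path in which the bonds change, the electronic energy at B3LYP-D3(BJ)/def2-SVP in the gas phase is 42.4 kcal/mol below the complex of the two partners, with N2-C6 at 1.48 Å (bond order 1.14), N5-C7 at 1.40 Å (1.24). The path goes on beyond the point at 96% of that stretch: the energy there is still 24.6 kcal/mol above the minimum at the product end of the path. The step as drawn has a reaction energy of -67.0 kcal/mol in electronic energy between the minima at the two ends of the path at B3LYP-D3(BJ)/def2-SVP in the gas phase.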